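`c1ccc([N-:1][N+:5]#[CH:7])cc1.C[C:8]#[C:3]C=O`

Two new bonds go on the board, C7-C3 and N1-C8, and here is the reaction as drawn: `c1ccc([N-:1][N+:5]#[CH:7])cc1.C[C:8]#[C:3]C=O>>C[c:8]1[n:1](-c2ccccc2)[n:5][cH:7][c:3]1C=O`. C7 and N1 are the two ends of the chain N1, N5, C7, and C3 and C8 are the two carbons of the alkyne, so a ring of five atoms closes. C7-N5, N5-N1 and C3-C8 become links of that ring. The phenyl group stays on N1, the methyl group stays on C8, and the aldehyde group stays on C3.

As drawn, from left to right, this step is a 1,3-dipolar cycloaddition of a nitrile imine to an alkyne.

What do we mean by the barrier of this step? How high is it, which kind of energy do we quote, and from which zero do we count?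

The level is ωB97M-V/def2-TZVP//B3LYP-D3(BJ)/def2-SVP in the gas phase, the energies are given in electronic energy and a barrier is counted from the separated molecules, unless something else is named. For the saddle point of this step, the calculation gives a barrier that comes to 5.6 kcal/mol in electronic energy above the separated molecules at ωB97M-V/def2-TZVP//B3LYP-D3(BJ)/def2-SVP in the gas phase.

Now we walk through the kinds of energy, one term at a time. Zero-point energy is the vibrational energy that a molecule keeps even at the bottom of its potential well. With that term in place, we write a barrier that comes to 6.6 kcal/mol in electronic energy with zero-point energy above the separated molecules at ωB97M-V/def2-TZVP//B3LYP-D3(BJ)/def2-SVP in the gas phase. For enthalpy, we write a barrier that comes to 6.2 kcal/mol in enthalpy above the separated molecules at ωB97M-V/def2-TZVP//B3LYP-D3(BJ)/def2-SVP in the gas phase. Free energy comes next, in the harmonic treatment, where we find a barrier that comes to 19.0 kcal/mol in free energy (harmonic, 1 atm) above the separated molecules at ωB97M-V/def2-TZVP//B3LYP-D3(BJ)/def2-SVP in the gas phase. Treating the low modes after Grimme, we arrive at a barrier that comes to 19.8 kcal/mol in free energy (low modes after Grimme, 1 atm) above the separated molecules at ωB97M-V/def2-TZVP//B3LYP-D3(BJ)/def2-SVP in the gas phase. The standard state is the remaining term on our list. Harmonic free energy in that other standard state gives a barrier that comes to 17.1 kcal/mol in free energy (harmonic, 1 M) above the separated molecules at ωB97M-V/def2-TZVP//B3LYP-D3(BJ)/def2-SVP in the gas phase. With the low modes after Grimme, that standard state gives a barrier that comes to 17.9 kcal/mol in free energy (low modes after Grimme, 1 M) above the separated molecules at ωB97M-V/def2-TZVP//B3LYP-D3(BJ)/def2-SVP in the gas phase.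

Up to here, every count begins at the separated molecules. Where do we stand if the count begins at the complex of the two partners? From that zero, the calculation has a barrier that comes to 11.2 kcal/mol in electronic energy above the complex of the two partners at ωB97M-V/def2-TZVP//B3LYP-D3(BJ)/def2-SVP in the gas phase. With the low modes after Grimme, the same zero carries a barrier that comes to 12.5 kcal/mol in free energy (low modes after Grimme, 1 atm) above the complex of the two partners at ωB97M-V/def2-TZVP//B3LYP-D3(BJ)/def2-SVP in the gas phase.

How far apart do the two zeros lie? Counted from the complex of the two partners the barrier in electronic energy at B3LYP-D3(BJ)/def2-SVP in the gas phase is 6.8 kcal/mol higher than counted from the separated molecules. Keep basis-set superposition in mind: with a double-zeta basis, partners that sit close use each other's basis functions, so the complex and the saddle point both come out a few kcal/mol too low relative to the separated molecules.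

Where does the step lead? The path ends with a reaction energy that comes to -103.2 kcal/mol in electronic energy between the minima at the two ends of the path at B3LYP-D3(BJ)/def2-SVP in the gas phase. We also write down a reaction energy that comes to -107.7 kcal/mol in electronic energy between the minima at the two ends of the path at ωB97M-V/def2-TZVP//B3LYP-D3(BJ)/def2-SVP in the gas phase.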